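`CCC[C:2]#[N+:1][S-:8].COC[CH:5]=[CH2:3]>>CCC[C:2]1=[N:1][S:8][CH2:3][C@@H:5]1COC`

`CCC[C:2]#[N+:1][S-:8].CS[CH:5]=[CH2:3]>>CCC[C:2]1=[N:1][S:8][CH2:3][C@@H:5]1SC`

The two reactions drawn here belong to one class: read from left to right, each is a 1,3-dipolar cycloaddition of a nitrile sulfide to an alkene.

Both members start from the same nitrile sulfide, with S8 bonded to N1, N1 bonded to C2, and a propyl group on C2. N1 carries the formal positive charge and S8 the formal negative one. Each partner is a terminal alkene, with C3 as the methylene end and C5 as the inner carbon, which bears one hydrogen and the group. The bond changes are the same in both. C2-C5 forms and S8-C3 forms, so the three-atom unit closes onto the alkene. C5-C3 drops to a single bond. C2-N1 is drawn triple in the nitrile sulfide and double in the ring.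

The one group that is changed sits on C5, an atom of the new C2-C5 bond. In the methoxymethyl member, C5 carries a methylene bearing a methoxy group, which puts the ether oxygen one atom away from C5. In the methylthio member, a sulfur stands directly on C5 and carries a methyl.

Each product is a five-membered ring of one sulfur, one nitrogen and three carbons. The propyl group stays on C2, and the varied group stays on C5, which is bonded to C2 and C3.

No structure is optimised anew for either level: the geometries are those of B3LYP-D3(BJ)/def2-SVP; both members' barriers are counted from the separated molecules; which barrier is the lower is said only for gaps over 1.0 kcal/mol; all barriers here are electronic energies in the gas phase.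

The barriers at B3LYP-D3(BJ)/def2-SVP are 4.2 kcal/mol for the methoxymethyl member and 5.6 kcal/mol for the methylthio member; between the two lies a gap of 1.4 kcal/mol, the methoxymethyl member being the lower.

The methoxymethyl member comes to a barrier of 7.7 kcal/mol at B3LYP-D3(BJ)/def2-TZVP, the methylthio member to one of 9.0 kcal/mol; the methoxymethyl member's is the lower by 1.3 kcal/mol.

The methoxymethyl member's barrier moves by +3.5 kcal/mol from B3LYP-D3(BJ)/def2-SVP to B3LYP-D3(BJ)/def2-TZVP, the methylthio member's by +3.4 kcal/mol; the gap, the methylthio member's barrier less the methoxymethyl member's, goes from +1.4 kcal/mol to +1.3 kcal/mol: a move of 0.1 kcal/mol.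

Taking the counted pairs of the class together, 523 pairs of 366 reactions, a single barrier moves by a median of 2.7 kcal/mol, the gap of a pair by a median of 0.3 kcal/mol, signs left aside; eight of ten gaps stay within 0.8 kcal/mol; the order that is called at B3LYP-D3(BJ)/def2-SVP, in 284 pairs, stands at B3LYP-D3(BJ)/def2-TZVP in 254, is turned round in none and is too close to call in 30; this pair is among those counted.

As for a further pair of this class, the gap at B3LYP-D3(BJ)/def2-TZVP is usually found within 0.8 kcal/mol of the gap at B3LYP-D3(BJ)/def2-SVP; the barriers themselves move at least twice as far: 2.7 kcal/mol in the median against 0.3 kcal/mol; how true either level is lies outside these numbers.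

This pair's own move of the gap, 0.1 kcal/mol, lies within the 0.8 kcal/mol that covers eight cases of ten; the order of the two holds, with the methoxymethyl member the lower at B3LYP-D3(BJ)/def2-SVP as at B3LYP-D3(BJ)/def2-TZVP.

How often such an estimate holds was counted on some computed cases of the class; for further cases it may hold less often.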